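`COC(=O)[C@:4]12C[C@@](C)([N+](=O)[O-])[C@H:9]([CH:5]=[CH:7]1)[O:3][C:8]2=O`

C4-C8 and C9-O3 are the two bonds that have to break, and no atoms that start apart have to be joined: `COC(=O)[C@:4]12C[C@@](C)([N+](=O)[O-])[C@H:9]([CH:5]=[CH:7]1)[O:3][C:8]2=O>>COC(=O)[C:4]1=[CH:7][CH:5]=[CH:9][C@](C)([N+](=O)[O-])C1.O=[C:8]=[O:3]`. As drawn, from left to right, this step is a retro-Diels-Alder loss of carbon dioxide from the bicyclic adduct of a 2-pyrone and an alkene. The reactant is a bicyclic lactone with two bridgehead carbons, C4 and C9, linked by three bridges of two atoms each. One bridge is the double bond between C7 and C5, with C7 on C4 and C5 on C9. The second is the lactone, in which C4 carries the carbonyl carbon C8, C9 carries the ring oxygen O3, and O3 and C8 are bonded to each other. The third is a methylene group on C4 leading to a quaternary carbon on C9, and that carbon bears a methyl group and a nitro group. Besides its three ring bonds, C4 holds a methyl ester group, attached through the ester's carbonyl carbon, and C9 holds one hydrogen. Any two of the bridges make a six-membered ring with the bridgeheads. When C4-C8 and C9-O3 break, the lactone bridge leaves as carbon dioxide: O3-C8 rises to a double bond, so C8 ends up with two double bonds to oxygen. In the ring that remains, C4-C7 rises to a double bond, C5-C9 rises to a double bond, and C7-C5 drops to a single bond. The new molecule is a six-membered ring holding two double bonds: C4 is now an alkene carbon bearing the ester group, and C9 an alkene carbon bearing its hydrogen. Measured from the reactant at its lowest located minimum, the two barriers share one level, B3LYP-D3(BJ)/def2-SVP, which also gave geometries and harmonic frequencies; the gas counts as ideal, 1 atm, 298.15 K; in this class one molecule passes through the saddle point. A free energy of activation holds more than the electronic barrier: the changes in zero-point energy and thermal enthalpy, and the entropy change times minus the temperature. This step has an electronic barrier of 29.2 kcal/mol; in free energy it stands at 26.6 kcal/mol: a correction of -2.6 kcal/mol. By itself the entropy term is -0.6 kcal/mol: on one molecule's way to the saddle point, translation and nearly all rotation stay as they were. Among 244 steps of this class the correction runs from -3.5 kcal/mol to -2.6 kcal/mol in four cases of five, with -3.0 kcal/mol as its median; the step told here lies at the upper end of that range. For a further step of the class: its electronic barrier less 3.0 kcal/mol, margin 0.5 kcal/mol: enough in at least four of five counted steps. Tried on this step: 29.2 kcal/mol with 3.0 kcal/mol taken off comes to 26.2 kcal/mol; the calculation gives 26.6 kcal/mol: 0.4 kcal/mol off, inside the margin. B3LYP-D3(BJ)/def2-SVP puts this step's electronic barrier too low: on the same geometries ωB97M-V/def2-TZVP gives 36.3 kcal/mol.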